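I start with what is drawn. The reactant is `C#CCN/C(O)=N/C`, with labels `C/[N:6]=C(\O)NC[C:8]#[CH:4]`. N6 is an imine nitrogen. It carries a methyl group and is doubly bonded to a carbon that also holds a hydroxyl group and an amine nitrogen. That amine nitrogen is joined to a methylene group, and the methylene group is joined to C8. C8 is the inner carbon of a terminal alkyne. C4 is the outer one and holds the alkyne hydrogen.

Now the product, `[H]/[C-:4]=[C:8]1\CNC(O)=[N+:6]1C`. N6 is bonded to C8 there, so a ring has closed. I count the ring as drawn: five members. N6 now has a formal positive charge. C4 stays outside the ring, keeps its hydrogen and has a formal negative charge. The triple bond of the alkyne is drawn as a double bond.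

I commit to the bond changes. N6-C8 forms. That is the one new bond, and nothing breaks. At the saddle point the reacting atoms form a ring of five atoms.

The geometries come from B3LYP-D3(BJ)/def2-SVP: the saddle point and the minima on both sides. The other levels are single points on these structures. One convention before any energy: barriers are counted from the minimum at the reactant end of the path; unless something else is named they are given in electronic energy, in the gas phase, at B3LYP-D3(BJ)/def2-SVP.

What is open? How high is the barrier? How does the number differ when the level is changed?

I take the shifts one level at a time. I begin with the level whose name differs in the dispersion term alone: set against B3LYP-D3(BJ)/def2-SVP, B3LYP/def2-SVP//B3LYP-D3(BJ)/def2-SVP raises the barrier, counted from the minimum at the reactant end of the path, by 1.6 kcal/mol, both in electronic energy in the gas phase. Next comes the other level: set against B3LYP-D3(BJ)/def2-SVP, M06-2X/def2-TZVP//B3LYP-D3(BJ)/def2-SVP raises the barrier, counted from the minimum at the reactant end of the path, by 4.4 kcal/mol, both in electronic energy in the gas phase.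

Now the barriers themselves, in the same order of levels: keeping the structures of the saddle point and of the minima on both sides as B3LYP-D3(BJ)/def2-SVP gave them, the barrier in electronic energy above the minimum at the reactant end of the path in the gas phase is 29.5 kcal/mol at B3LYP-D3(BJ)/def2-SVP, 31.1 kcal/mol at B3LYP/def2-SVP and 33.9 kcal/mol at M06-2X/def2-TZVP.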